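In `COc1ccccc1S[C:5]([O:6][CH2:1][CH:3]=[CH2:2])=[S:8]>>COc1ccccc1S[C:5](=[O:6])[S:8][CH2:2][CH:3]=[CH2:1]`, the bond to be made is S8-C2 and the bond to be broken is O6-C1. The step drawn here, read from left to right, is a concerted [3,3] rearrangement of an O-allylic thiono compound to the S-allylic thiolo compound. The reactant `[CH2:2]=[CH:3][CH2:1][O:6][C:5](=[S:8])Sc1ccccc1OC` is a dithiocarbonate. Its central carbon, C5, carries three heteroatoms: O6 by a single bond, S8 by a double bond, and an unlabelled sulfur by a single bond. That unlabelled sulfur joins C5 to a benzene ring, and the ring carbon next to the one bearing this sulfur carries a methoxy group. O6 bears the allyl chain. Within that chain, C1 is the methylene carbon bonded to O6, C3 is the methine carbon bonded to C1, and C2 is the terminal methylene carbon, joined to C3 by a double bond. S8 has C5 as its sole partner in the reactant. At the saddle point, the six reacting atoms O6, C1, C3, C2, S8 and C5 form a ring with a chair shape. Along with the two bonds named at the outset, four further bonds change: C5-O6 rises to a double bond, S8-C5 drops to a single bond, C1-C3 rises to a double bond, and C3-C2 drops to a single bond. The product `[CH2:1]=[CH:3][CH2:2][S:8][C:5](=[O:6])Sc1ccccc1OC` has a new carbonyl group at C5, which now bears two sulfur atoms, and S8 now bears the allyl chain through C2, with C1 as its terminal methylene carbon. The geometries come from B3LYP-D3(BJ)/def2-SVP; the barriers, electronic energies in the gas phase, count from the reactant at its lowest located minimum. This step's barrier is 24.5 kcal/mol at B3LYP-D3(BJ)/def2-SVP and 29.1 kcal/mol at ωB97M-V/def2-TZVP: it moves by +4.6 kcal/mol. The class's own record, 201 steps computed alike: a median move of +5.1 kcal/mol, eight of ten from +4.1 kcal/mol to +5.8 kcal/mol: this step lies inside that span. The barrier at ωB97M-V/def2-TZVP of a next step computed alike is estimated by its barrier at B3LYP-D3(BJ)/def2-SVP with the class's median added, give or take 1.0 kcal/mol: of the steps counted, eight of ten or more bear that out. If nothing is added, this step's barrier at B3LYP-D3(BJ)/def2-SVP is 4.6 kcal/mol off the one at ωB97M-V/def2-TZVP; with the median added the sum reads 29.6 kcal/mol and misses by 0.5 kcal/mol: within the allowance. This step is one of the 201 steps counted.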